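Let us put on the board what the forecaster could see: the two drawn structures, the list of bonds that change, and the question asked. It saw nothing of the calculation. The reactant is `C=[N:4][CH2:2][C:3]#[C:9][NH2:7]` and the product is `C=[N:4][C:3]([C-:9]=[NH2+:7])=[CH2:2]`. In the reactant N4 is bonded to the methylene carbon C2, and C2 is bonded to C3, which is triply bonded to C9; C9 bears the amino nitrogen N7. In the product N4 is bonded to C3. So N4-C3 forms and C2-N4 breaks, and the three atoms N4, C2 and C3 make up a three-membered ring at the saddle point. In the product as drawn, C9 has a formal negative charge and N7 a formal positive one.

Now the reasoning from the structures alone. The forecaster pictured N4 bridging the two carbons at the transition state. It reasoned that an uncatalysed shift of this kind in a neutral closed-shell molecule should be costly. The forecaster argued that N4 would have to give up its old bond before the new one is well developed, and that the alkyne unit would have to bend strongly. The forecaster judged that a charge-separated product should lie markedly above the reactant, and that the amino group could soften this only in part. From such a climb the forecaster inferred a transition state that should look like the product. It therefore expected the new bond to N4 to be nearly in place and the old one to be largely stretched away. The barrier was expected to be high.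

We turn to what the calculation gives, and we begin with the geometry of the ring. The saddle point shows lengths of 1.56 Å for N4-C3 and 1.81 Å for C2-N4 at the transition state. For the electronic side we need a convention: charges are IAO charges and bond orders are Wiberg bond orders in the IAO basis, at B3LYP-D3(BJ)/def2-SVP on the data set's geometries. On the two bonds to N4 we write down that N4-C3 has made 67% of its change in bond order at the transition state, and C2-N4 has made 49% of its change in bond order. By this measure the new bond is ahead, so the guess that N4 would give up its old bond first does not hold. For the pair as a whole, the two forming and breaking bonds have made 58% of their change in bond order on average. In the ring the calculation also gives C2-C3 with a bond order of 1.24, and outside it C9-C3 with a bond order of 1.70 and N7-C9 with a bond order of 1.44.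

Next the energies, and a word on how we count them: the level is B3LYP-D3/TZVP in the gas phase and the energies are given in electronic energy, unless something else is named; a barrier is counted from the reactant as the data set optimised it on its own. The saddle point and the energies, at B3LYP-D3/TZVP, come from the RGD1 data set, which assigned the saddle point to this reaction with a trained classifier and reports no path followed from it at a DFT level; ours, on the data set's geometries, are the bond orders and charges, at B3LYP-D3(BJ)/def2-SVP. For the forward step the calculation gives a 73.8 kcal/mol barrier in electronic energy at B3LYP-D3/TZVP in the gas phase (above the reactant as the data set optimised it on its own). Between the two sides it gives a reaction energy in electronic energy at B3LYP-D3/TZVP in the gas phase (between the molecules of the two sides, each as the data set optimised it on its own) that comes to 8.0 kcal/mol. For the way back it gives a reverse barrier in electronic energy at B3LYP-D3/TZVP in the gas phase (above the product as the data set optimised it on its own) that comes to 65.9 kcal/mol.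

Now we go down the board item by item. On the barrier: the blind forecast of 52.0 kcal/mol for the barrier in electronic energy at B3LYP-D3/TZVP in the gas phase (above the reactant as the data set optimised it on its own) came out 21.8 kcal/mol too low. On the bond that forms: the blind forecast of 1.70 Å for N4-C3 at the transition state came out 0.14 Å too long, which counts as a hit. On the bond that breaks: the forecast of 2.00 Å for C2-N4 came out 0.19 Å too long. On the position of the saddle point: the blind forecast that the transition state would be late does not hold: this is a central transition state.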